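When a chlorine takes the place of a fluorine on an alkene carbon that is about to gain a bond, what becomes of the barrier?

Begin with the structures. In both reactions the diene is `[cH:6]1[cH:9][cH:4]o[cH:7]1`, a ring of five atoms in which C4 and C7 are the two carbons joined to the oxygen. The partner is `C=C(Cl)C(=O)OC` in the chloro member and `C=C(F)C(=O)OC` in the fluoro member. Here is the chloro reaction with its labels: `o1[cH:4][cH:9][cH:6][cH:7]1.COC(=O)[C:1](Cl)=[CH2:5]>>COC(=O)[C@@:1]1(Cl)[C@@H:7]2O[C@@H:4]([CH:9]=[CH:6]2)[CH2:5]1`. You can see two bonds form, C4-C5 and C7-C1. Meanwhile C9-C6 rises to a double bond, while C4-C9, C6-C7 and C5-C1 each drop to a single bond. In each member the reacting atoms form a ring of six atoms at the transition state, which is endo, with the ester carbonyl group s-cis to the reacting C5-C1 double bond.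

Now, where is the change? The halogen sits directly on C1, an atom that gains a bond, and it shares that carbon with the ester group. C5, at the other end of the alkene, is a methylene end. That leaves you three open questions. What happens to the barrier? What happens to each new bond? What happens to the charges on the two alkene carbons?

One convention comes before any energy: the level is ωB97M-V/def2-TZVP//B3LYP-D3(BJ)/def2-SVP in the gas phase and the energies are given in electronic energy, unless something else is named; a barrier is counted from the separated molecules. Take the barrier, then. Going from the fluoro member to the chloro member lowers the barrier in electronic energy above the separated molecules at ωB97M-V/def2-TZVP//B3LYP-D3(BJ)/def2-SVP in the gas phase by 1.8 kcal/mol, from 20.4 kcal/mol to 18.6 kcal/mol.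

Turn to the transition states, where bond orders are Wiberg bond orders in the IAO basis and charges are IAO charges, at B3LYP-D3(BJ)/def2-SVP. Start with C7-C1, the new bond at the carbon carrying the halogen. How far has it come? The share of its change in bond order that C7-C1 has made at the transition state of the chloro member, 28%, is smaller than that at the transition state of the fluoro member, 34%. What about C4-C5, the new bond at the methylene end, and the two diene carbons? The two members are about the same in the share of its change in bond order that C4-C5 has made, the charge on C4 and the charge on C7, all at the transition state. Within the chloro member, which new bond stands further along? At the transition state of the chloro member, C4-C5 is further along than C7-C1. And where do the two saddle points stand on the path? The transition state is central in both members.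

Look next at C1 itself. The charge on C1 at the transition state of the fluoro member, 0.19 e, is more positive than that at the transition state of the chloro member, -0.12 e. Its neighbour across the alkene tells its own part: the charge on C5 at the transition state of the fluoro member, -0.30 e, is more negative than that at the transition state of the chloro member, -0.26 e.

Where does each step end? The products are `COC(=O)[C@]1(Cl)C[C@@H]2C=C[C@H]1O2` and `COC(=O)[C@@]1(F)C[C@H]2C=C[C@@H]1O2`, each with the oxygen bridging the new ring. For these, the reaction energy in electronic energy between the separate, relaxed molecules of the two sides at ωB97M-V/def2-TZVP//B3LYP-D3(BJ)/def2-SVP in the gas phase for the fluoro member, -13.6 kcal/mol, and that for the chloro member, -14.4 kcal/mol, are about the same.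

Finally, here are the barriers once more, for you to set beside the pair you already have: the barrier in electronic energy above the separated molecules at B3LYP-D3(BJ)/def2-SVP in the gas phase for the fluoro member, 16.9 kcal/mol, is higher than that for the chloro member, 14.3 kcal/mol.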